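Two bonds have to break in `N#C[C:3]1=[C:1](C#N)[C@@:5]2(c3ccco3)[CH:6]=[CH:8][C@@H:11]1[CH2:7][CH2:2]2>>N#C[c:3]1[c:1](C#N)[c:5](-c2ccco2)[cH:6][cH:8][cH:11]1.[CH2:7]=[CH2:2]`: C5-C2 and C11-C7. No new link is made between atoms that were apart. The step drawn here, read from left to right, is a retro-Diels-Alder loss of an alkene from a bicyclooctadiene to an arene.

The reactant can be read from its drawing. C5 carries the furan ring and C11 carries a hydrogen, and these two bridgeheads are spanned by the two-carbon bridge of C7 and C2. They also belong to the six-membered ring of C5, C1, C3, C11, C8 and C6. In that ring, C1 and C3 each hold a cyano group and share a drawn double bond, while C6 and C8 share the other. With both bonds gone, C7 and C2 leave as `[CH2:7]=[CH2:2]`, and C7-C2 rises to a double bond. The ring that remains is the arene `N#C[c:3]1[cH:11][cH:8][cH:6][c:5](-c2ccco2)[c:1]1C#N`, with the furan ring on C5 and the cyano groups on C1 and C3.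

How high is the saddle point between these two sides, and what is the reaction energy? How far do those numbers differ from one level to another? The saddle point and the minima on both sides were optimised at B3LYP-D3(BJ)/def2-SVP, the geometry's own level, and each other level below is a single point on those structures. The level is B3LYP-D3(BJ)/def2-SVP in the gas phase and the energies are given in electronic energy, unless something else is named; a barrier is counted from the reactant at its lowest located minimum.

On the optimised structures, the step has a 25.9 kcal/mol barrier in electronic energy above the reactant at its lowest located minimum at B3LYP-D3(BJ)/def2-SVP in the gas phase. For the whole step, the calculation has a reaction energy in electronic energy between the separate, relaxed molecules of the two sides at B3LYP-D3(BJ)/def2-SVP in the gas phase that comes to -3.1 kcal/mol.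

Which barrier does the next level give? The first single point uses B3LYP/def2-SVP, and there the step has a 27.0 kcal/mol barrier in electronic energy above the reactant at its lowest located minimum at B3LYP/def2-SVP//B3LYP-D3(BJ)/def2-SVP in the gas phase. At B3LYP-D3(BJ)/def2-SVP, in electronic energy, the D3(BJ) dispersion term lowers the barrier, counted from the reactant at its lowest located minimum, by 1.1 kcal/mol. For the whole step, this single point yields a reaction energy in electronic energy between the separate, relaxed molecules of the two sides at B3LYP/def2-SVP//B3LYP-D3(BJ)/def2-SVP in the gas phase that comes to -11.4 kcal/mol.

And the remaining level? The second single point uses ωB97X-D/def2-SVP, and the same structures now carry a 35.6 kcal/mol barrier in electronic energy above the reactant at its lowest located minimum at ωB97X-D/def2-SVP//B3LYP-D3(BJ)/def2-SVP in the gas phase. The whole step comes out with a reaction energy in electronic energy between the separate, relaxed molecules of the two sides at ωB97X-D/def2-SVP//B3LYP-D3(BJ)/def2-SVP in the gas phase that comes to 5.5 kcal/mol. Set against B3LYP-D3(BJ)/def2-SVP, ωB97X-D/def2-SVP//B3LYP-D3(BJ)/def2-SVP raises the barrier, counted from the reactant at its lowest located minimum, by 9.7 kcal/mol, both in electronic energy in the gas phase.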